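`[N-:9]=[N+:4]=[O:8].CC(=O)OCC[C:6]#[CH:7]`

For O8-C6 and N9-C7, start from the drawing: `[N-:9]=[N+:4]=[O:8].CC(=O)OCC[C:6]#[CH:7]>>CC(=O)OCC[c:6]1[o:8][n:4][n:9][cH:7]1`. The step drawn here, read from left to right, is a 1,3-dipolar cycloaddition of nitrous oxide to an alkyne.

Nitrous oxide is a chain of three atoms, N9, N4 and O8, joined by two double bonds as drawn. N9 carries the formal negative charge, N4 the formal positive charge, and O8 carries none. The other molecule is a terminal alkyne and an acetate ester: C6 and C7 share the triple bond, C7 carries a hydrogen, and C6 carries a two-carbon chain that ends at the ester's single-bonded oxygen. Both end atoms of nitrous oxide react. O8-C6 forms at the substituted alkyne carbon, and N9-C7 forms at the carbon with the hydrogen. No bond breaks as drawn. O8-N4 drops to a single bond, and C6-C7, a triple bond in the alkyne, becomes a ring bond. New in the product is a five-membered ring of one oxygen, two nitrogens and two carbons, with no formal charges left: C6 now bears O8 and the side chain, and C7 bears N9 and its hydrogen.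

In the steps of this class two molecules meet at the saddle point; either barrier is a height above the separated molecules; energies, harmonic frequencies and geometries are from B3LYP-D3(BJ)/def2-SVP, gas phase. To the electronic barrier is added the change in zero-point energy, the energy that a molecule's vibrations keep even at absolute zero. The electronic barrier of this step, 22.5 kcal/mol, becomes 23.2 kcal/mol with zero-point energy: the correction amounts to +0.7 kcal/mol. +0.6 kcal/mol is the median correction over 119 of the class's steps, and +0.5 kcal/mol to +0.7 kcal/mol holds four in five of them; the step told here lies at the upper end of that range. The class's lesson for a further step: electronic barrier plus 0.6 kcal/mol for the barrier with zero-point energy; a margin of 0.1 kcal/mol covered at least four in five counted steps. On this step the rule predicts 23.1 kcal/mol, the calculation finds 23.2 kcal/mol, 0.1 kcal/mol away, inside the margin.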